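Start with the groups on the reacting atoms, and read them off this step: `C/[CH:7]=[CH:5]/[CH:4]=[CH:1]/CO.N#C[C:8]#[CH:2]>>C[C@@H:7]1[CH:5]=[CH:4][C@H:1](CO)[C:8](C#N)=[CH:2]1`. The step drawn here, read from left to right, is a Diels-Alder reaction with an alkyne as the dienophile. The molecule on the left is an open chain of six carbons. C7-C5 and C4-C1 are drawn as double bonds, and the single bond C5-C4 joins them. What sits at the two ends of the diene? C7 carries a methyl group and one hydrogen, and C1 carries a hydroxymethyl group and one hydrogen. The inner carbons, C5 and C4, carry one hydrogen each. Now look at the alkyne. C2-C8 is drawn as a triple bond, C2 bears a hydrogen, and C8 bears the cyano group. Which atom pairs with which? As drawn, C7 bonds to C2 and C1 bonds to C8, so the methyl-bearing end of the diene meets the hydrogen-bearing end of the alkyne, and the hydroxymethyl-bearing end meets the cyano-bearing end. Two bonds form, C7-C2 and C1-C8. And what becomes of the bonds already there? C7-C5 drops to a single bond, and so does C4-C1. C5-C4 rises to a double bond, and C2-C8 drops from a triple to a double bond. What is new in the product? It has a ring of six carbons with two double bonds in it. C7 is now a ring carbon bearing the methyl group, C1 a ring carbon bearing the hydroxymethyl group, and each is drawn with a defined configuration. C8 keeps the cyano group and now stands bonded to C1. Geometries from B3LYP-D3(BJ)/def2-SVP; on them electronic energies in the gas phase, barriers from the separated molecules. This step's barrier is 9.8 kcal/mol at B3LYP-D3(BJ)/def2-SVP and 12.7 kcal/mol at B3LYP-D3(BJ)/def2-TZVP: it moves by +2.9 kcal/mol. The 78 steps of its class computed alike show +2.5 kcal/mol in the median for that change, eight of ten between +1.6 kcal/mol and +3.1 kcal/mol: this step lies inside that span. For a next step of this class computed alike: add the class's median to the barrier at B3LYP-D3(BJ)/def2-SVP and allow for 0.9 kcal/mol: so near the sum came to the barrier at B3LYP-D3(BJ)/def2-TZVP in eight of ten or more of these steps. Tried on this step: 12.3 kcal/mol expected, 12.7 kcal/mol found at B3LYP-D3(BJ)/def2-TZVP: off by 0.4 kcal/mol, inside the allowance.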